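For the step `CCS[C@H]1C[C@@H:7]2[N:5]=[N:3][C@H:2]1[CH:8]=[N:6]2>>CCS[C@H]1C[CH:7]=[N:6][CH:8]=[CH:2]1.[N:3]#[N:5]`, which bonds break, where does the transition state lie and how high is the barrier?

C2 carries N3 of the azo bridge, C8 of the imine and the ring carbon that bears the ethylthio group. C7 carries N5 of the azo bridge, N6 of the imine and the ring methylene group. N3 and N5 are joined by a double bond, and C8 and N6 by another. As drawn, C2-N3 and N5-C7 break, and N3 and N5 leave as dinitrogen. C2-C8 rises to a double bond, C7-N6 rises to a double bond, and N6-C8 drops to a single bond. The ring left behind is `CCS[C@@H]1C=CN=CC1`.

As drawn, from left to right, this step is a retro-Diels-Alder loss of dinitrogen from the bridged adduct of an azine and an alkene or allene.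

From the structures one would expect a strong driving force, since the leaving fragment would become a triple-bonded diatomic and the ring would gain a conjugated pi system. The forecaster reasoned that such an extrusion should be concerted. It expected a single stage with one transition state and no intermediate shoulder. It expected that transition state on the reactant side, early on the path, with both bonds only moderately stretched. The forecaster argued that the lone pair of N6 could feed electron density toward C7 as N5-C7 lengthened, a premise that is probably mistaken, since that lone pair lies in the plane of the imine and is poorly aligned with the breaking bond. C2 should gain allylic-type stabilization, but that help should, on that premise, be weaker than donation from an adjacent lone pair. N5-C7 should therefore break before C2-N3. The forecaster judged that the great stability of the expelled diatomic should make the barrier easy to cross.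

The numbers now come from the calculation, and energies are given in electronic energy at B3LYP-D3(BJ)/def2-SVP in the gas phase and a barrier is counted from the minimum at the reactant end of the path, unless something else is named. Charges are IAO charges and bond orders are Wiberg bond orders in the IAO basis.

The two bonds to watch along the path are C2-N3 and N5-C7. The point at 3% of the stretch of the path in which the bonds change has an electronic energy at B3LYP-D3(BJ)/def2-SVP in the gas phase of 1.7 kcal/mol above the minimum at the reactant end of the path, with 1.62 Å for C2-N3 (bond order 0.83), 1.57 Å for N5-C7 (0.87).

Where does the transition state lie? The transition state lies at 26% of the stretch of the path in which the bonds change. The blind forecast that the transition state would be early holds: early or late is judged here by the bond orders: on average the two breaking bonds have come 37% of their way at the transition state (early under 40%, late over 60%), which makes it early; the place on the way, in per cent of the stretch, is a second measure.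

How high does it stand? The calculation gives a barrier that comes to 9.8 kcal/mol above the minimum at the reactant end of the path, in electronic energy at ωB97M-V/def2-TZVP//B3LYP-D3(BJ)/def2-SVP in the gas phase. The path's own profile has a barrier that comes to 6.4 kcal/mol above the minimum at the reactant end of the path, in electronic energy at B3LYP-D3(BJ)/def2-SVP in the gas phase. The blind forecast of 24.0 kcal/mol for the barrier in electronic energy above the minimum at the reactant end of the path at B3LYP-D3(BJ)/def2-SVP in the gas phase proved 17.6 kcal/mol too high.

Do C2-N3 and N5-C7 change one after the other? C2-N3 has made half of its change by 32% of the stretch of the path in which the bonds change, and N5-C7 has made half of its change by 36% of that stretch. As for the sequence, the blind forecast that N5-C7 would change before C2-N3 along the path stays open: the calculation does not settle it. On the shape of the path, the forecast that the path would run in one stage holds: along the path the bonds change in one stage.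

Then the atoms to read are again C2, N3, N5 and C7. The point at 98% of the stretch of the path in which the bonds change has an electronic energy at B3LYP-D3(BJ)/def2-SVP in the gas phase of 23.3 kcal/mol below the minimum at the reactant end of the path, with 2.51 Å for C2-N3 (bond order 0.05), 2.49 Å for N5-C7 (0.05). From the point at 98% of that stretch the energy has 12.3 kcal/mol yet to fall to the minimum at the product end of the path. The step comes out with a reaction energy that comes to -35.6 kcal/mol between the minima at the two ends of the path, in electronic energy at B3LYP-D3(BJ)/def2-SVP in the gas phase.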